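Student: For the step `O=[c:2]1[o:3][n:6][c:5](-[c:8]2ccccc2C2OCCO2)[o:9]1>>O=[C:2]=[O:3].c1cc[c:8]([N:6]=[C:5]=[O:9])c(C2OCCO2)c1`, what happens to the bonds, and how far along its path does the saddle point lie?

Tutor: Start with the bonds that have to be made and broken: C8-N6 forms, while C8-C5, N6-O3 and C2-O9 break. As drawn, from left to right, this step is a loss of carbon dioxide from a dioxazolone to an isocyanate (the Lossen type). Now let us read the reactant slowly, atom by atom. It consists of a five-membered heterocycle with a benzene ring attached to it, and that benzene ring carries a second five-membered ring, a dioxolane. Going round the heterocycle, you meet C2, O3, N6, C5 and O9, and O9 is bonded back to C2. C2 also carries a carbonyl oxygen, which gives it three oxygen neighbours. N6 has only O3 and C5 as neighbours. C5 is bonded to N6, O9 and C8, and C8 is the benzene carbon that links the two rings.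

Next, take the products one at a time. When N6-O3 and C2-O9 break, the heterocycle is opened at two places, and C2 leaves with O3 and its carbonyl oxygen. O3-C2 rises to a double bond, so C2 ends up with two double bonds to oxygen, and that small molecule is the carbon dioxide. The atoms N6, C5 and O9 stay behind as a chain. C5-O9 rises to a double bond, which places C5 in the middle of the chain, with N6 on one side and O9 on the other. The benzene ring also changes its point of attachment in the same step: C8-C5 breaks and C8-N6 forms, so the ring ends up on nitrogen.

What else stands at the reacting atoms? None of them carries a hydrogen. The benzene carbon next to C8 carries the acetal carbon of the dioxolane, which is bonded to two oxygens. None of the bonds of that cyclic acetal changes, and it stands on the neighbouring ring carbon in the reactant and in the product alike.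

A path was followed from the saddle point down to both of these ends.

How far a bond has come means the share that it has made of its change in Wiberg bond order between the path's two ends; energies are electronic, at B3LYP-D3(BJ)/def2-SVP, in the gas phase, counted from the minimum at the reactant end of the path. 39.3 kcal/mol is the barrier, -51.2 kcal/mol the reaction energy. The saddle point in numbers: C8-N6 2.14 Å (bond order 0.18), C8-C5 1.53 Å (bond order 0.84), N6-O3 1.95 Å (bond order 0.33) and C2-O9 2.11 Å (bond order 0.20). At the saddle point the four forming and breaking bonds have come 45% of their way on the mean; its class, 65 steps computed alike, has a median of 45%, with eight of ten from 44% to 46%: this step lies at that median. Cut in two at their median reaction energy, -46.0 kcal/mol, these steps stand so: the more downhill half has its saddle points at a median of 45%, the other half at 46%: within a point of each other: in this class the two halves do not part; this step is of the more downhill half. Three classes, computed alike and ordered by their median reaction energies, each with that median and, behind it, the median of how far the bonds have come at its saddle points: this step's own class, 65 steps: -46.0 kcal/mol, 45%; 299 steps of the kind a 1,3-dipolar cycloaddition of a sulfine (a thiocarbonyl oxide) to an alkene: -30.6 kcal/mol, 37%; 32 steps of the kind a [2+2] cycloreversion of a cyclobutanone to a ketene and an alkene: +22.7 kcal/mol, 52%. Eight of ten or more of the steps of this step's class keep within one point of its median; allow for as much on a next step of the class. At the more reliable ωB97M-V/def2-TZVP the median reaction energy for the 1,3-dipolar cycloaddition of a sulfine to an alkene would be about -27 kcal/mol in place of -30.6 kcal/mol.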